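Begin with the reactant `C[C:8](=[CH2:4])[CH:5]1O[C:9]1(C)[CH3:1]`. It holds a three-membered ring of C5, the oxygen and C9. C5 carries an isopropenyl group: C8, with a methyl group and the methylene end C4. C9 carries two methyl groups, and one of them is C1 with the hydrogen H1.

What has to change to reach `C[C:8]([CH3:4])=[CH:5]O[C:9](C)=[CH2:1]`? The ring bond C9-C5 breaks, while both carbon-oxygen bonds stay. H1 moves from one end to the other: C1-H1 breaks and C4-H1 forms. C9-C1 rises to a double bond, C8-C5 rises to a double bond, and C4-C8 drops to a single bond. The product is an open chain in which the oxygen links two alkene carbons.

What shape does the saddle point take? The reacting atoms C1, H1, C4, C8, C5 and C9 form a ring of six atoms there. The saddle point and the minima on both sides were optimised at B3LYP-D3(BJ)/def2-SVP, and the other levels are single points on those structures.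

How high is the barrier of this step, and how much does the number move when the level changes? A convention comes before any energy: what follows is electronic energy at B3LYP-D3(BJ)/def2-SVP in the gas phase wherever nothing else is named, with each barrier counted from the minimum at the reactant end of the path.

What does the dispersion term do to the climb? The calculation finds that at B3LYP-D3(BJ)/def2-SVP, in electronic energy, the D3(BJ) dispersion term lowers the barrier, counted from the minimum at the reactant end of the path, by 1.4 kcal/mol.

What does the step to the other functional and basis set do? Here the calculation finds that in electronic energy in the gas phase, the change from B3LYP-D3(BJ)/def2-SVP to ωB97M-V/def2-TZVP//B3LYP-D3(BJ)/def2-SVP raises the barrier, counted from the minimum at the reactant end of the path, by 5.4 kcal/mol.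

Where do the barriers themselves stand? According to the calculation, keeping the structures of the saddle point and of the minima on both sides as B3LYP-D3(BJ)/def2-SVP gave them, the barrier in electronic energy above the minimum at the reactant end of the path in the gas phase is 58.5 kcal/mol at B3LYP-D3(BJ)/def2-SVP, 59.9 kcal/mol at B3LYP/def2-SVP and 63.9 kcal/mol at ωB97M-V/def2-TZVP.

What of the energy between the two ends of the path? At the geometry's own level the calculation gives a reaction energy of -8.6 kcal/mol in electronic energy between the minima at the two ends of the path at B3LYP-D3(BJ)/def2-SVP in the gas phase. With the dispersion term left out it gives a reaction energy of -9.9 kcal/mol in electronic energy between the minima at the two ends of the path at B3LYP/def2-SVP//B3LYP-D3(BJ)/def2-SVP in the gas phase. The remaining single point gives a reaction energy of -4.9 kcal/mol in electronic energy between the minima at the two ends of the path at ωB97M-V/def2-TZVP//B3LYP-D3(BJ)/def2-SVP in the gas phase.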